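Start with what sits on the reacting atoms in the drawing: `[CH2:4]=[O+:1][O-:8].CN(C)[CH:2]=[CH2:7]>>CN(C)[C@@H:2]1[CH2:4][O:1][O:8][CH2:7]1`. The left-hand partner is the carbonyl oxide `[CH2:4]=[O+:1][O-:8]`, a chain of three atoms, carbon, oxygen, oxygen, with two hydrogens on the carbon and no other group. C4 at one end is a bare methylene carbon. It is double-bonded to O1, the middle atom, which carries the positive formal charge. O8 at the other end is singly bonded to O1 and carries the negative formal charge. The other partner is the alkene `[CH2:7]=[CH:2]N(C)C`. Its double bond runs between C2 and C7. C2 holds one hydrogen and a dimethylamino group, attached through the nitrogen. C7 is a plain methylene end with two hydrogens. The dimethylamino group is the one substituent on any of the reacting atoms, and its nitrogen stands directly next to C2.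

The step drawn here, read from left to right, is a 1,3-dipolar cycloaddition of a carbonyl oxide to an alkene.

Now follow the atoms from left to right. The two ends of the three-atom chain each pick up one carbon of the alkene, so a ring closes. The carbon end goes to the carbon with the amino group: C4-C2 forms. The oxygen end goes to the methylene end of the alkene: O8-C7 forms. Those are the two new bonds of this step. On the carbonyl oxide side, C4-O1 drops to a single bond. On the alkene side, C2-C7 drops to a single bond. The two oxygens stay bonded to one another, and the formal charges are gone from the drawing of the product.

That product is `CN(C)[CH:2]1[CH2:4][O:1][O:8][CH2:7]1`, with a five-membered ring of three carbons and two neighbouring oxygens. Walking round it gives C2, C4, O1, O8, C7 and back to C2. The dimethylamino group stays on C2, which now stands between two ring methylene groups, C4 and C7, each bound to one of the oxygens. Apart from the labels, the drawn product keeps no mark of which methylene came from which partner. The transition state of this step has the exo shape.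

A bond's progress is the share made of its change in Wiberg bond order from end to end of the path; the energies, electronic, in the gas phase, at B3LYP-D3(BJ)/def2-SVP, count from the complex of the two partners. This step's barrier is 5.9 kcal/mol and its reaction energy -52.0 kcal/mol. At the saddle point C4-C2 measures 2.35 Å (bond order 0.28) and O8-C7 measures 2.25 Å (bond order 0.27). On the mean the two forming bonds have come 27% of their way at the saddle point; the 97 steps of its class computed alike show a median of 21%, eight of ten between 17% and 27%: this step lies at the upper edge of that span, within a point of its end. Of these steps the half with a reaction energy of -52.6 kcal/mol or under has its saddle points at a median of 20%, the other half at 25%: in this class the bonds have come less far at the saddle points of the more downhill steps; this step is of the less downhill half. Its class beside two others computed alike, in the order of their median reaction energies; each gives that median and the median of how far the bonds have come at the saddle points: this step's own class, 97 steps: -52.6 kcal/mol, 21%; 60 steps of the kind a 1,3-dipolar cycloaddition of a diazo compound to an imine: -14.4 kcal/mol, 38%; 198 steps of the kind a retro-Diels-Alder loss of an alkyne from a 7-oxanorbornadiene to a furan: +11.1 kcal/mol, 60%. Eight of ten or more of the steps of this step's class keep within 6 points of its median; allow for as much on a next step of the class; less far the more downhill that next step is.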